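As drawn, `CCOc1cccc[n:2]1` carries its ethoxy group on the ring carbon next to the ring nitrogen N2, while N2 itself bears no substituent. In `N#C[CH2:6][Br:5]` the methylene carbon C6 holds two groups, a cyano group and the bromine Br5. The reaction as drawn is `CCOc1cccc[n:2]1.N#C[CH2:6][Br:5]>>CCOc1cccc[n+:2]1[CH2:6]C#N.[Br-:5]`. The step drawn here, read from left to right, is a Menshutkin-type alkylation of an azine at nitrogen by an alkyl halide. The bond N2-C6 forms and C6-Br5 breaks. In the drawn product N2 has a formal positive charge, and Br5 stands apart as bromide.

From the structures one would expect N2 to attack C6 from the side opposite Br5. The forecaster reasoned that the cyano group would make C6 more electrophilic, and it thought bromide a good leaving group. The polar continuum should also lower the barrier by stabilising the developing charge separation. The forecaster mistakenly judged that the ethoxy group would raise the basicity of N2 somewhat (in solution an alkoxy group next to the ring nitrogen lowers it), but it also expected that group to impede the approach and to withdraw inductively. N2 should therefore be a moderate nucleophile. The forecaster concluded that the barrier should come from a balance between an activated electrophile and this moderate nucleophile. The forecaster assumed that the two bond changes would run together through the shared carbon, and it expected neither to run clearly ahead. The transition state should lie near the midpoint, and the descent from that single saddle should show no second stage.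

Barriers are counted from the complex of the two partners; unless something else is named they are given in electronic energy, in a conductor-like polarizable continuum model of acetonitrile, at B3LYP-D3(BJ)/ma-def2-SVP (with p functions on hydrogen); the geometries were optimised in that medium too. The bond orders are of Wiberg's kind, in the IAO basis.

The atoms to watch along the path are N2, C6 and Br5. 3% into the stretch of the path in which the bonds change, the electronic energy at B3LYP-D3(BJ)/ma-def2-SVP (with p functions on hydrogen) in a conductor-like polarizable continuum model of acetonitrile stands at 5.6 kcal/mol above the complex of the two partners; N2-C6 is 2.53 Å long (bond order 0.05), C6-Br5 is 2.04 Å long (0.89).

Where does the transition state lie? The transition state comes at 46% of the stretch of the path in which the bonds change. The blind forecast that the transition state would be central holds: judged by how far the bond changes have come at the transition state, 42% on average (under 40% early, over 60% late), the transition state is central; the per cent of the stretch says where it lies on the way, which is another measure.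

How high does it stand? The calculation arrives at a barrier in electronic energy above the complex of the two partners at ωB97M-V/def2-TZVP//B3LYP-D3(BJ)/ma-def2-SVP (with p functions on hydrogen) in a conductor-like polarizable continuum model of acetonitrile that comes to 21.7 kcal/mol. Beside it comes a barrier in electronic energy above the complex of the two partners at B3LYP-D3(BJ)/ma-def2-SVP (with p functions on hydrogen) in a conductor-like polarizable continuum model of acetonitrile that comes to 14.8 kcal/mol. The blind forecast of 19.0 kcal/mol for the barrier in electronic energy above the complex of the two partners at B3LYP-D3(BJ)/ma-def2-SVP (with p functions on hydrogen) in a conductor-like polarizable continuum model of acetonitrile was 4.2 kcal/mol too high.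

As for the sequence of the two bond changes, the blind forecast that the two bonds would change together along the path has the numbers leaning against it: the bond orders put the breaking of C6-Br5 ahead of the forming of N2-C6, though not by enough on every measure for a firm call. On the shape of the path, the forecast that the path would run in one stage holds: along the path the bonds change in one stage.

N2, C6 and Br5 deserve a second look just beyond the saddle. 51% into the stretch of the path in which the bonds change, the electronic energy at B3LYP-D3(BJ)/ma-def2-SVP (with p functions on hydrogen) in a conductor-like polarizable continuum model of acetonitrile stands at 14.6 kcal/mol above the complex of the two partners; N2-C6 is 2.08 Å long (bond order 0.38), C6-Br5 is 2.48 Å long (0.44). The point at 51% of that stretch is not the path's end: its energy stands 34.1 kcal/mol above the minimum at the product end of the path. For the step as a whole, the calculation gives a reaction energy in electronic energy between the minima at the two ends of the path at B3LYP-D3(BJ)/ma-def2-SVP (with p functions on hydrogen) in a conductor-like polarizable continuum model of acetonitrile that comes to -19.5 kcal/mol.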